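Note to self on one radical step. The forecaster saw only the structures, the bonds that change, the level and the medium, and it saw no number of the calculation. The step as drawn: `c1c([C@H](c2ccccn2)[C:5](=[CH2:7])c2cc(ccc2)Cl)ccc(O)c1.[N:2]([CH2:3])(C)C>>C[N:2]([CH2:3][CH2:7][C:5]([C@H](c1ccc(cc1)O)c1ncccc1)c1cc(Cl)ccc1)C`.

In kind, the step is an attack of a carbon radical on the methylene end of a vinyl arene.

Reading the drawing: N2 carries two methyl groups and is bonded to C3, the radical carbon. C5 and C7 share the double bond, and C7 is the methylene end. C5 also carries a chlorophenyl ring and a carbon bearing a hydrogen, a pyridyl ring and a hydroxyphenyl ring. One bond forms, C7-C3, and C7-C5 turns into a single bond. In the product the unpaired electron stands on C5.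

From these structures alone the forecaster reasoned that the lone pair on N2 would donate into the singly occupied orbital at C3. That donation should make the radical strongly nucleophilic, and it should also make it less reactive than a simple alkyl radical. The forecaster judged the alkene a good acceptor. C7 should be open to attack, and the radical developing at C5 should spread into the chlorophenyl ring. The forecaster reasoned that the exothermicity should place the transition state early. An early transition state should have a long forming bond C7-C3. For the barrier, the forecaster argued that the large, polarizable substrate should gain dispersion attraction with the incoming radical at the transition state. Some polar charge-transfer stabilisation should add to that. The forecaster concluded that these effects should bring the barrier down.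

Now the energies. Gas-phase electronic energy is meant, counted from the separate molecules. A neural network potential named OrbMol v2 yielded energies and coordinates.

The step as drawn has a reaction energy that comes to -26.2 kcal/mol between the separate, relaxed molecules of both sides. The climb comes out as a barrier of 3.2 kcal/mol. The blind guess of 3.5 kcal/mol for the barrier turned out 0.3 kcal/mol too high. The path began from one initial conformer.

Then the geometry, picture by picture. On the reactant side the alkene shows C7-C5 at 1.33 Å at the start of the path, and the radical shows N2-C3 measuring 1.38 Å at the path's reactant end. The transition state has C7-C5 of length 1.36 Å in the transition structure, beside an N2-C3 separation of 1.38 Å at the transition state. The product has a C7-C5 length of 1.50 Å at the product end, with N2-C3 of length 1.45 Å in the path's last minimum and a C7-C3 distance of 1.55 Å at the path's end. Back in the transition state, the new bond stands at a C7-C3 distance of 2.28 Å at the transition state. The guess of 2.33 Å for C7-C3 turned out 0.05 Å too long. The potential aims to copy ωB97M-V with def2-TZVPD. The energy of the separated reactants was raised by four tenths of a kcal/mol, to agree with DFT on like steps.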